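`C[C:6]1=[CH:1][CH:3]=[CH:5]C1.C1COC([CH:9]=[O:4])O1>>C[C@@:6]12C[C@@H:5]([CH:3]=[CH:1]1)[C@H:9](C1OCCO1)[O:4]2`

`Cl[C:6]1=[CH:1][CH:3]=[CH:5]C1.C1COC([CH:9]=[O:4])O1>>Cl[C@@:6]12C[C@@H:5]([CH:3]=[CH:1]1)[C@H:9](C1OCCO1)[O:4]2`

As drawn, from left to right, either reaction is a hetero-Diels-Alder reaction of a diene with a heterodienophile.

The methyl member and the chloro member differ at one position: C6 bears a methyl group in the methyl member and a chloro group in the chloro member. That group stands directly on a reacting atom, one end of the diene. In both members the diene is a cyclopentadiene, a five-membered carbon ring with the double bonds C1-C6 and C5-C3, linked through the single bond C3-C1; one methylene carbon closes the ring between C5 and C6. The partner, common to both members, is an aldehyde: C9 is double-bonded to O4 and attached to the ring carbon that lies between the two oxygen atoms of a dioxolane ring. Two bonds form, C5-C9 and C6-O4, and no bond breaks. C9-O4 drops to a single bond, C1-C6 and C5-C3 each drop to a single bond, and C3-C1 rises to a double bond. Each product is a bicyclic ether: a six-membered ring of O4, C9, C5, C3, C1 and C6, with the methylene carbon bridging C5 and C6. C6 now carries O4 along with its methyl or chloro group, and C9 carries the intact dioxolane ring.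

At 1.0 kcal/mol or less a gap counts as too close to call; every barrier below is an electronic energy in the gas phase; the geometries come from B3LYP-D3(BJ)/def2-SVP for both levels; a barrier means, for both members, the height above the separated molecules. The members are compared by their exo transition states, and the endo ones are left out.

The barriers at B3LYP-D3(BJ)/def2-SVP are 6.9 kcal/mol for the methyl member and 9.0 kcal/mol for the chloro member; between the two lies a gap of 2.1 kcal/mol, the methyl member being the lower.

At ωB97M-V/def2-TZVP, the methyl member has a barrier of 11.7 kcal/mol and the chloro member one of 14.2 kcal/mol, a gap of 2.5 kcal/mol with the methyl member as the lower.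

The barriers move by +4.8 kcal/mol for the methyl member and by +5.2 kcal/mol for the chloro member between B3LYP-D3(BJ)/def2-SVP and ωB97M-V/def2-TZVP; the gap, the chloro member's barrier less the methyl member's, goes from +2.1 kcal/mol to +2.5 kcal/mol: a move of 0.4 kcal/mol.

Across 761 counted pairs of 832 reactions in this class, barriers move by 5.4 kcal/mol in the median, gaps by 0.5 kcal/mol, each taken without its sign; in eight of ten pairs the gap moves by 1.0 kcal/mol at most; 535 of the pairs have a gap that is called at B3LYP-D3(BJ)/def2-SVP: at ωB97M-V/def2-TZVP the order is kept in 495 of these, turned round in 1 and too close to call in 39; this pair is among those counted.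

If a further pair of this class is in question, the gap at B3LYP-D3(BJ)/def2-SVP stands for the gap at ωB97M-V/def2-TZVP, give or take 1.0 kcal/mol in eight cases of ten; a single barrier is another matter: its median move, 5.4 kcal/mol, is at least twice the gap's, 0.5 kcal/mol; the 1.0 kcal/mol comes from the spread of the gaps' moves and says nothing of the error of either level.

For this pair the gap's move is 0.4 kcal/mol: within the 1.0 kcal/mol that covers eight cases of ten; the order of the two holds, with the methyl member the lower at B3LYP-D3(BJ)/def2-SVP as at ωB97M-V/def2-TZVP.

How often such an estimate holds was counted on some computed cases of the class; for further cases it may hold less often.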